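Notes to self on `N[C:3](O)=[O:4].C#[C:7][C:9](C)=O>>C#[C:7][C:3](N)(O)[O:4][C:9](C)=O`. Read the drawn structures before anything else. In `N[C:3](O)=[O:4]`, C3 carries an amino group and a hydroxyl group and is double-bonded to O4. In `C#[C:7][C:9](C)=O`, C9 is a ketone carbon with a methyl group on one side and the alkynyl carbon C7 on the other. C7 is the inner carbon of a terminal triple bond. The product is one molecule, `C#[C:7][C:3](N)(O)[O:4][C:9](C)=O`.

Bond bookkeeping next. C7-C3 forms. C9-O4 forms. C9-C7 breaks. C3-O4 drops to a single bond. The four reacting atoms C3, O4, C9 and C7 make a ring of four atoms at the transition state.

Now what someone who sees only the structures would say. The forecaster reasoned that a four-membered arrangement which breaks a strong carbon-carbon bond with no catalyst should cost a great deal of energy. It reasoned that the amino and hydroxyl groups donate into C3, so the carbamic acid carbon should be a poor electrophile. The forecaster thought that the alkynyl group should migrate comparatively well and that the acyl carbon could take on acylium character. Even with these helps, a very high barrier was expected. For the geometry, the forecaster pictured O4 attacking C9 while the alkynyl group leaves C9 toward C3. It expected C9-C7 to be strongly stretched and C9-O4 to be partly made. The forecaster argued that the alkynyl group would have to detach largely before the weakly nucleophilic O4 could bind, so the breaking of C9-C7 should be further along than the making of C9-O4.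

Bond orders (Wiberg, IAO basis) and IAO charges are ours, at B3LYP-D3(BJ)/def2-SVP on the geometries of the RGD1 data set. The saddle point and the energies are that set's own: electronic energies at B3LYP-D3/TZVP in the gas phase, each side as the set optimised it, each molecule on its own. The set assigned the saddle point to this reaction with a trained classifier, and it reports no path followed from it at a DFT level.

How long are the three bonds in the ring? The optimised saddle point has lengths of 1.95 Å for C7-C3 and 1.73 Å for C9-O4 and 1.86 Å for C9-C7 at the transition state. For the new carbon-oxygen contact, the forecast of 1.75 Å for C9-O4 was 0.02 Å too long, which counts as a hit. The forecast of 2.10 Å for C9-C7 was 0.24 Å too long.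

How far has each bond changed in this one picture? By bond order, C7-C3 stands at 41% of its change in bond order, C9-O4 stands at 46% of its change in bond order, and C9-C7 stands at 55% of its change in bond order. Concerning the breaking bond and the ester bond, the blind forecast that C9-C7 would be further along than C9-O4 at the transition state has the numbers leaning in its favour: they put C9-C7 ahead, though not by enough on every measure for a firm call. Over the set, the three forming and breaking bonds have made 47% of their change in bond order on average at the transition state, and this is a central transition state. The fourth ring bond shows a bond order of 1.21 for C3-O4 at the transition state.

How high is it? The calculation finds a barrier of 62.3 kcal/mol above the separate reactants. On that height, the blind forecast of 80.0 kcal/mol for the barrier was 17.7 kcal/mol too high. Setting the two sides against each other yields a reaction energy of 1.2 kcal/mol. The way back has a 61.2 kcal/mol reverse barrier above the product.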